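`CO[C:9]1=[C:8](C=O)[CH2:2][S:1](=O)(=O)[CH2:3]1>>CO[C:9]([C:8](C=O)=[CH2:2])=[CH2:3].O=[S:1]=O`

`CO[C:9]1=[C:8](Cl)[CH2:2][S:1](=O)(=O)[CH2:3]1>>CO[C:9]([C:8](Cl)=[CH2:2])=[CH2:3].O=[S:1]=O`

The two reactions shown share their class: either one, taken from left to right as drawn, is a cheletropic loss of sulfur dioxide from a 3-sulfolene to a diene.

One group separates the two structures: on C8, the formyl member has a formyl group, bonded through its carbon, where the chloro member has a chlorine atom. On the left-hand side of each reaction stands one molecule, a five-membered ring of S1, C2, C8, C9 and C3, with a double bond between C8 and C9, two oxygen atoms on S1 and a methoxy group on C9. On the right-hand side stand two molecules: sulfur dioxide, made of S1 and its two oxygen atoms, and an open-chain diene with the carbon chain C2, C8, C9, C3. In both members C2-S1 and C3-S1 break, and the ring is gone. C2-C8 rises to a double bond, C9-C3 rises to a double bond, and C8-C9 drops to a single bond. The changed group stands on an atom whose bonds change, on both sides. On the left-hand side, C8 is a ring carbon of the double bond, bonded to C2, which holds one of the bonds to S1. On the right-hand side, C8 is an inner carbon of the diene, with C2 as the methylene end beside it.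

The four numbers rest on the structures optimised at B3LYP-D3(BJ)/def2-SVP; right-hand side less left-hand side, taken between the separate, relaxed molecules of the two sides: that is either member's reaction energy; two reaction energies within 1.0 kcal/mol of each other are too close to call; otherwise the more negative one is named as the lower; only the level changes; the reaction energies stay electronic and in the gas phase.

At B3LYP-D3(BJ)/def2-SVP, 7.1 kcal/mol is computed as the reaction energy of the formyl member, 2.8 kcal/mol as that of the chloro member, so that the chloro member lies 4.3 kcal/mol lower.

Taken at B3LYP-D3(BJ)/def2-TZVP, the reaction energy is 13.1 kcal/mol in the formyl member's case and 8.6 kcal/mol in the chloro member's: a difference of 4.5 kcal/mol, and the chloro member lies lower.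

The difference, the chloro member's reaction energy less the formyl member's, is itself a reaction energy: that of a formal exchange, the chloro member's reaction run forwards and the formyl member's run backwards.

Between B3LYP-D3(BJ)/def2-SVP and B3LYP-D3(BJ)/def2-TZVP the shifts in reaction energy are +6.0 kcal/mol for the formyl member, +5.8 kcal/mol for the chloro member: the difference goes from -4.3 kcal/mol to -4.5 kcal/mol, a change of 0.2 kcal/mol.

For 397 pairs from 293 reactions of the class, by size, reaction energies shift by 4.3 kcal/mol in the median and differences change by 0.5 kcal/mol; eight in ten differences change by no more than 1.1 kcal/mol; ranking is possible at B3LYP-D3(BJ)/def2-SVP for 300 pairs: at B3LYP-D3(BJ)/def2-TZVP the ranking comes out the same in 274, opposite in none, too close to call in 26; that count includes this pair.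

If a further pair from the class is to be judged, take the difference as it stands at B3LYP-D3(BJ)/def2-SVP and use that value at B3LYP-D3(BJ)/def2-TZVP: eight pairs out of ten stay within 1.1 kcal/mol; the ranking is kept in 274 of 300 ranked pairs; for a single reaction energy the median shift is 4.3 kcal/mol, two times the difference's 0.5 kcal/mol or more; what is measured is the change of level, not the error of either level.

The rule, applied to this pair, misses by 0.2 kcal/mol, within the 1.1 kcal/mol allowed; the chloro member stays the lower member, at B3LYP-D3(BJ)/def2-SVP and at B3LYP-D3(BJ)/def2-TZVP.

How often such an estimate holds was counted on some computed cases of the class; for further cases it may hold less often.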